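Which bonds are made and which are lost in the step `Cl[C:3]([CH:2]=[C:9]=[O:10])=[O:8].FC(F)[CH:5]=[O:7]>>FC(F)[C@H:5]1[O:8][C:3](Cl)=[CH:2][C:9](=[O:10])[O:7]1`, and what stands at the reacting atoms? The step drawn here, read from left to right, is a [4+2] cycloaddition of an alpha-oxoketene with a carbonyl compound to a 1,3-dioxin-4-one. The bonds to be made are O8-C5 and C9-O7, and both join the two molecules. The step breaks no bond outright: O8-C3 drops to a single bond, C2-C9 drops to a single bond, C5-O7 drops to a single bond, and C3-C2 rises to a double bond. On the left, `[O:10]=[C:9]=[CH:2][C:3](=[O:8])Cl` is a ketene: C9 is doubly bonded to O10 and to C2, and C2 carries one hydrogen and an acid chloride group, in which C3 bears chlorine and the carbonyl oxygen O8. Its partner `[O:7]=[CH:5]C(F)F` is an aldehyde: C5 carries one hydrogen and the difluoromethyl group and is doubly bonded to O7. On the right stands one molecule, `[O:10]=[C:9]1[CH:2]=[C:3](Cl)[O:8][C@H:5](C(F)F)[O:7]1`, with a six-membered ring that holds two oxygen atoms. In it, O7 and O8 are both bonded to C5, a stereocentre as drawn, with its hydrogen and its difluoromethyl group. O8 links C5 to C3, which bears chlorine and is doubly bonded to C2. C9 stands between C2 and O7 and carries O10 as a carbonyl oxygen.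

By reaction energy is meant the difference between the separate, relaxed molecules of the two sides; electronic energies in the gas phase are used throughout; both levels are run on one set of geometries, from B3LYP-D3(BJ)/def2-SVP. This step's reaction energy is -24.1 kcal/mol at M06-2X/def2-TZVP and -21.3 kcal/mol at ωB97M-V/def2-TZVP: a shift of +2.8 kcal/mol. For this class (473 counted steps), the shift has a median of +1.9 kcal/mol, eight of ten from +1.2 kcal/mol to +2.5 kcal/mol; among those counted, this step lies over that span. Given a further step of the class, the class's rule gives its reaction energy at ωB97M-V/def2-TZVP as the one at M06-2X/def2-TZVP plus 1.9 kcal/mol, usually to within 0.7 kcal/mol, as far as that span reaches from the median; the margin tells how well the one level can stand in for the other in this class, not how accurate either is. This step by the rule: -24.1 kcal/mol plus 1.9 kcal/mol comes to -22.2 kcal/mol, where ωB97M-V/def2-TZVP gives -21.3 kcal/mol, 0.9 kcal/mol away, outside the margin.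

How often such an estimate holds was counted on some computed cases of the class; for further cases it may hold less often.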